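Stand with me at the reactant end of the path, where each bond is as the left side of the reaction draws it. Take the step, with the reacting atoms labelled: `Cl[C:2](=[CH2:5])[CH:8]=[O:4].CC(C)O[CH:3]=[C:1](C)C>>CC(C)O[C@@H:3]1[O:4][CH:8]=[C:2](Cl)[CH2:5][C:1]1(C)C`. The step drawn here, read from left to right, is a hetero-Diels-Alder reaction of a heterodiene with an alkene.

Begin with the first partner, `[CH2:5]=[C:2](Cl)[CH:8]=[O:4]`. You can walk along its chain of four atoms: C5 is a methylene end, double-bonded to C2; C2 carries the chlorine and is singly bonded to C8; C8 carries one hydrogen and is double-bonded to O4. Now the second partner, `C[C:1](C)=[CH:3]OC(C)C`. There C3 carries one hydrogen and the isopropoxy group, and it is double-bonded to C1, which carries two methyl groups.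

Compare the two sides of the arrow. You see two bonds form, C5-C1 and O4-C3. They close a ring of six atoms, running C3, O4, C8, C2, C5, C1 and back to C3. Inside that ring C2-C8 rises to a double bond, C5-C2 drops to a single bond, C8-O4 drops to a single bond, and C1-C3 drops to a single bond. The chlorine stays on C2, the two methyl groups stay on C1, and the isopropoxy group stays on C3. So the drawing tells you which bonds change. It leaves open how high the climb is, where the top lies and in what order the two new bonds arrive.

You need two conventions for the path. The level is B3LYP-D3(BJ)/def2-SVP in the gas phase, the energies are given in electronic energy and a barrier is counted from the complex of the two partners, unless something else is named. The transition state computed for this step is the exo one. Bond orders are Wiberg bond orders in the IAO basis.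

Keep your eye on C5-C1 and O4-C3. The point at 24% of the stretch of the path in which the bonds change has an electronic energy at B3LYP-D3(BJ)/def2-SVP in the gas phase of 13.2 kcal/mol above the complex of the two partners, with 2.20 Å for C5-C1 (bond order 0.28), 2.53 Å for O4-C3 (0.09).

Where does the transition state lie? 36% of the stretch of the path in which the bonds change lies before the transition state. How high is it? You face a barrier of 15.3 kcal/mol at B3LYP-D3(BJ)/def2-SVP in the gas phase, in electronic energy, above the complex of the two partners. Right beside it stands a barrier of 20.1 kcal/mol at ωB97M-V/def2-TZVP//B3LYP-D3(BJ)/def2-SVP in the gas phase, in electronic energy, above the complex of the two partners.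

How far have the bond changes come at that saddle point? Judged by how far the bond changes have come at the transition state, 34% on average (under 40% early, over 60% late), the transition state is early; the per cent of the stretch says where it lies on the way, which is another measure. Which of the two new bonds has come further there? At the transition state, C5-C1 is further along than O4-C3. And do they change together or one after the other? Along the path C5-C1 changes before O4-C3. In numbers, C5-C1 is half changed at 35% of the stretch of the path in which the bonds change, and O4-C3 is half changed at 68% of that stretch. The path has a single stage.

Look once more at C5-C1 and O4-C3. The point at 77% of the stretch of the path in which the bonds change has an electronic energy at B3LYP-D3(BJ)/def2-SVP in the gas phase of 0.1 kcal/mol above the complex of the two partners, with 1.57 Å for C5-C1 (bond order 0.92), 1.92 Å for O4-C3 (0.55). At 77% of that stretch the path is not yet at its end: the energy there lies 28.1 kcal/mol above the minimum at the product end of the path. For the whole step, the calculation gives a reaction energy of -28.0 kcal/mol at B3LYP-D3(BJ)/def2-SVP in the gas phase, in electronic energy, between the minima at the two ends of the path.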